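`O=[N+]([O-])c1ccc(/[C:3]([CH3:5])=[CH:7]/[CH:9]=[O:1])cc1>>O=[N+]([O-])c1ccc([C:3](=[CH2:5])/[CH:7]=[CH:9]\[OH:1])cc1`

`CC/[C:3]([CH3:5])=[CH:7]/[CH:9]=[O:1]>>CC[C:3](=[CH2:5])/[CH:7]=[CH:9]\[OH:1]`

The two reactions shown share their class: either one, taken from left to right as drawn, is a [1,5] sigmatropic shift of hydrogen from a methyl group, cis to the carbonyl group, to the oxygen of an enone or enal, giving a dienol.

The single change between the two reactions lies on C3: the 4-nitrophenyl member carries a 4-nitrophenyl group there, and the ethyl member carries an ethyl group. On the left-hand side of each reaction stands an enal: C9 bears the carbonyl oxygen O1 and is bonded to C7, C7 is double-bonded to C3, and C3 carries the methyl carbon C5, which holds H5. On the right-hand side of each reaction stands a dienol, in which O1 carries the former H5 and C5 is a methylene end. The right-hand side has the H5-O1 bond, which is absent on the left-hand side, and the H5-C5 bond is gone. C5-C3 rises to a double bond, as does C7-C9. C3-C7 drops to a single bond, as does C9-O1. On both sides of each reaction, the varied group is bonded to C3, itself an atom whose bonds change. The group therefore stands next to C5 and C7, and further off from C9, O1 and H5.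

Structures are not part of the comparison: reactants and products are those optimised at B3LYP-D3(BJ)/def2-SVP for both levels; lower means more negative or less positive, and a lower member is named only where the two differ by more than 1.0 kcal/mol; one definition serves both members: right-hand side less left-hand side, taken between the reactant and the product, each at its lowest located minimum; the four reaction energies are electronic energies, computed for the gas phase.

At B3LYP/def2-SVP, 10.1 kcal/mol is computed as the reaction energy of the 4-nitrophenyl member, 11.0 kcal/mol as that of the ethyl member: too close to call, the difference being 0.9 kcal/mol.

The 4-nitrophenyl member's reaction energy at B3LYP-D3(BJ)/def2-SVP amounts to 8.8 kcal/mol, the ethyl member's to 10.7 kcal/mol, so that the 4-nitrophenyl member lies 1.9 kcal/mol lower.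

The difference, the ethyl member's reaction energy less the 4-nitrophenyl member's, is itself a reaction energy: that of a formal exchange, the ethyl member's reaction run forwards and the 4-nitrophenyl member's run backwards.

From B3LYP/def2-SVP to B3LYP-D3(BJ)/def2-SVP, -1.3 kcal/mol is the shift of the 4-nitrophenyl member's reaction energy and -0.3 kcal/mol that of the ethyl member's; that takes the difference from +0.9 kcal/mol to +1.9 kcal/mol: a change of 1.0 kcal/mol.

In this class, where 75 pairs of 67 reactions are counted, a reaction energy shifts by 0.4 kcal/mol in the median, a difference by 0.4 kcal/mol (sizes only); eight in ten differences change by 1.0 kcal/mol at most; 49 pairs can be ranked at B3LYP/def2-SVP, and at B3LYP-D3(BJ)/def2-SVP the ranking is unchanged in 34, reversed in none and lost, as too close, in 15; the pairs counted for the class include this pair.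

On a further pair from this class, take the difference as it stands at B3LYP/def2-SVP and use that value at B3LYP-D3(BJ)/def2-SVP: eight pairs out of ten stay within 1.0 kcal/mol; the ranking is kept in 34 of 49 ranked pairs; for a single reaction energy the median shift, 0.4 kcal/mol, is not above the 0.4 kcal/mol by which a difference changes; the accuracy of either level is not what these counts test.

Carried over unchanged, this pair's difference would be off by 1.0 kcal/mol, within the 1.0 kcal/mol allowed; no ranking can be given at B3LYP/def2-SVP; at B3LYP-D3(BJ)/def2-SVP the 4-nitrophenyl member is the lower.

How often such an estimate holds was counted on some computed cases of the class; for further cases it may hold less often.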